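What happens in this step, read from its structures, and what barrier do two kinds of calculation give it? Let us start from the drawing: `O=[C:9]1[O:6][C:2](=O)C[CH2:7]1>>O=[C:2]1C[CH2:7]1.O=[C:9]=[O:6]`. A carbon-carbon bond forms, a carbon-carbon bond breaks, a carbon-oxygen bond breaks and a carbon-oxygen single bond becomes a double bond: this step and the other members of its class, steps that start from one molecule, taken from two public data sets and computed anew, share this pattern of bonds. Of a structure only the changing bonds, and which of them have an atom in common, decide on membership; 10 non-hydrogen atoms is the largest member's size.

Look at what sits on and next to the reacting atoms. The reactant `O=[C:9]1[CH2:7]C[C:2](=O)[O:6]1` is succinic anhydride, and its ring has five atoms: four carbons and O6. C2 and C9 each carry a carbonyl oxygen outside the ring, and O6 bridges the two of them. C9 is also bonded to C7, a methylene carbon with two hydrogens. C2 is also bonded to another methylene carbon, which has no label and links C2 to C7.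

Now the changes. C7-C9 breaks and C2-O6 breaks, which cuts C9 and O6 out of the ring as one fragment. C9-O6 rises to a double bond, and that fragment is carbon dioxide, `O=[C:9]=[O:6]`. C7-C2 forms, a new bond that closes a three-membered ring in cyclopropanone, `O=[C:2]1C[CH2:7]1`. C2 now bears C7 in place of O6, and C7 bears C2 in place of C9. At the saddle point, the reacting atoms C2, O6, C9 and C7 form a ring of four atoms.

Both barriers are electronic energies in the gas phase, counted from the minimum at the reactant end of the path, on geometries from B3LYP-D3(BJ)/def2-SVP. The barrier of this step: 80.1 kcal/mol at B3LYP/def2-SVP; 79.7 kcal/mol at B3LYP-D3(BJ)/def2-SVP; the move, -0.4 kcal/mol. Over 107 steps of the class, computed alike, that change has a median of -1.2 kcal/mol; its middle eight tenths run from -2.2 kcal/mol to -0.3 kcal/mol: this step lies inside that span. The barrier at B3LYP-D3(BJ)/def2-SVP of a next step computed alike is estimated by its barrier at B3LYP/def2-SVP with the class's median added, give or take 1.0 kcal/mol: of the steps counted, eight of ten or more bear that out. Taken as it is, this step's barrier at B3LYP/def2-SVP misses the one at B3LYP-D3(BJ)/def2-SVP by 0.4 kcal/mol; the sum with the median, 78.9 kcal/mol, is 0.8 kcal/mol off, within the allowance; on this step the median added makes the miss larger, not smaller. This step belongs to the 107 steps counted.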